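On seeing the structures, the forecaster thought of a hydroxyl group that would have to swing from one carbon to another over the alkyne. Keep that thought in mind while you look at the drawing yourself. The reactant is `OC[C:6]#[C:8][CH2:4][OH:3]` and the product is `OC[C:6](=[C:8]=[CH2:4])[OH:3]`. What changes between the two drawings? O3-C4 breaks and O3-C6 forms. C8-C6, drawn triple in the reactant, is drawn double in the product, and C4-C8 rises to a double bond. The reacting atoms O3, C4, C8 and C6 make a ring of four atoms at the transition state.

Now the reasoning of the forecaster. The forecaster pictured O3 bridging the two carbons, and it reasoned that the carbon chain would have to bend away from its straight line. The forecaster judged the hydroxyl oxygen a poor migrating group, since it would have to keep partial bonding to both carbons at once. It thought that the overlap at a bent alkyne would be weak. In the forecaster's view the other groups would be spectators that should give no help. From this the forecaster expected a barrier of the kind that it held to be usual for shifts of a heteroatom over unsaturated carbon. For the geometry, the forecaster expected the two carbon-oxygen contacts to be stretched and equal in length. The forecaster assumed the two sides to be close in energy, so it expected a transition state in the middle.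

What does the calculation give for the geometry? The saddle point shows 1.59 Å for O3-C6 and 1.74 Å for O3-C4 at the transition state. For reference, the calculation gives an O3-C4 distance of 1.41 Å in the reactant as the data set optimised it. It also gives an O3-C6 distance of 1.36 Å in the product as the data set optimised it.

How far has each bond come? A word on the scales: the charges are IAO charges and the bond orders are of Wiberg's kind, in the IAO basis, at B3LYP-D3(BJ)/def2-SVP on the data set's geometries. The calculation gives O3-C6 with a bond order of 0.69 at the transition state and O3-C4 with a bond order of 0.56. On each bond's share: O3-C6 has made 65% of its change in bond order, and O3-C4 has made 43% of its change in bond order. On the mean of these: the two forming and breaking bonds have made 54% of their change in bond order on average. The carbon chain shows C8-C6 with a bond order of 1.92 and C4-C8 with a bond order of 1.26. The oxygen carries a charge of -0.53 e on O3 in the reactant as the data set optimised it. The calculation gives a charge of -0.43 e on O3 at the transition state.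

Now you need energies, and a convention for them: the level is ωB97X-D3/def2-TZVP in the gas phase and the energies are given in electronic energy with zero-point energy, unless something else is named; a barrier is counted from the reactant as the data set optimised it. The energies at ωB97X-D3/def2-TZVP are those of the data set of Grambow, Pattanaik and Green; the set checked that the motion of the imaginary mode fits the bonds that change and reports no path followed down from the saddle point; bond orders, charges and any energy named at B3LYP-D3(BJ)/def2-SVP are ours, on the data set's geometries. How high is the climb? The calculation gives a 66.4 kcal/mol barrier in electronic energy with zero-point energy at ωB97X-D3/def2-TZVP in the gas phase (above the reactant as the data set optimised it). Between the two sides it gives a reaction energy of -6.4 kcal/mol in electronic energy with zero-point energy at ωB97X-D3/def2-TZVP in the gas phase (between the two sides as the data set optimised them). At this level the calculation puts the two sides further apart in energy than the forecaster assumed, with the product lower. For the way back it gives a reverse barrier of 72.8 kcal/mol in electronic energy with zero-point energy at ωB97X-D3/def2-TZVP in the gas phase (above the product as the data set optimised it).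

Now go through the items one by one with me. On the barrier: the blind forecast of 58.0 kcal/mol for the barrier in electronic energy with zero-point energy at ωB97X-D3/def2-TZVP in the gas phase (above the reactant as the data set optimised it) came out 8.4 kcal/mol too low. On the forming bond: the blind forecast of 1.95 Å for O3-C6 at the transition state came out 0.36 Å too long. On the breaking bond: the forecast of 1.95 Å for O3-C4 came out 0.21 Å too long. On the position of the saddle point: the blind forecast that the transition state would be central holds: the transition state is central.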